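Look at this step with me: `Clc1ccccc1[B:5](c1ccccc1Cl)[CH2:8][C:4]#[N:9]>>Clc1ccccc1[B:5](c1ccccc1Cl)[N:9]=[C:4]=[CH2:8]`. The forecaster's first thought was that the empty orbital on boron would drive everything, and that boron would slide over to the in-plane lone pair on nitrogen.

As drawn, from left to right, this step is a 1,3 shift of boron from carbon to nitrogen in alpha-boryl nitriles.

What can you read off the drawing? On the left, B5 carries two ortho-chlorophenyl groups and the methylene carbon C8. C8 is joined to C4, and C4 is triple-bonded to N9. On the right, B5 stands on N9, and the chain of N9, C4 and C8 is drawn with two double bonds. B5-N9 forms, B5-C8 breaks, and C8-C4 gains double-bond character.

What should such a shift cost? The forecaster reasoned that forcing a nearly linear nitrile to bend would cost energy. It reasoned that the barrier would be set by that bending and by the partial loss of the nitrile bond strength before the new bonds could compensate.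

Which end of the path should the saddle point resemble? The forecaster judged the ketenimine to be the higher-energy form of the cyanomethyl skeleton, and it expected the step to run mildly uphill. The forecaster expected a late transition state, with a look close to the product. At that point B5-C8 should be largely broken and stretched beyond its normal length, while B5-N9 should be substantially formed but still short of its final length.

Now you can turn to the calculation. In what follows, energies are given in free energy (low modes after Grimme, 1 atm) at ωB97M-V/def2-TZVP//B3LYP-D3(BJ)/def2-SVP in the gas phase and a barrier is counted from the minimum at the reactant end of the path, unless something else is named.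

How high is the climb? Level after level on the same structures (the saddle point and the minima on both sides, from B3LYP-D3(BJ)/def2-SVP), the barrier in free energy (low modes after Grimme, 1 atm) above the minimum at the reactant end of the path in the gas phase reads 27.7 kcal/mol at B3LYP-D3(BJ)/def2-SVP, 29.6 kcal/mol at B3LYP-D3(BJ)/def2-TZVP, 24.1 kcal/mol at M06-2X/6-31G(d), 25.1 kcal/mol at PBE0-D3(BJ)/def2-TZVP and 26.3 kcal/mol at ωB97M-V/def2-TZVP. The blind forecast of 28.0 kcal/mol for the barrier in free energy (low modes after Grimme, 1 atm) above the minimum at the reactant end of the path at ωB97M-V/def2-TZVP//B3LYP-D3(BJ)/def2-SVP in the gas phase came out 1.7 kcal/mol too high, which counts as a hit.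

Next, take the bond that leaves. The reactant opens with B5-C8 at 1.61 Å at the reactant end of the path. At the saddle point you find B5-C8 at 2.06 Å at the transition state. The forecast of 2.05 Å for B5-C8 came out 0.01 Å too short, which counts as a hit.

And the bond that arrives? The path ends with B5-N9 at 1.40 Å at the product end of the path. Its saddle point has B5-N9 at 1.70 Å at the transition state. The forecast of 1.72 Å for B5-N9 came out 0.02 Å too long, which counts as a hit.

Distances are one measure, and you can also ask how the electrons are shared out. Here the charges are IAO charges and the bond orders are of Wiberg's kind, in the IAO basis, at B3LYP-D3(BJ)/def2-SVP. Look at the atoms that trade partners. On boron, set a charge of 0.32 e on B5 at the reactant end of the path beside a charge of 0.29 e on B5 at the transition state. On the methylene carbon, set a charge of -0.41 e on C8 at the reactant end of the path beside a charge of -0.34 e on C8 at the transition state.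

What do the bonds look like at the top of the climb? The optimised saddle point carries B5-N9 with a bond order of 0.61 and B5-C8 with a bond order of 0.44. Along the chain stand C8-C4 with a bond order of 1.38 and C4-N9 with a bond order of 2.18.

How far has each bond come? B5-N9 has covered 47% of the way to its product bond order, and B5-C8 has covered 60% of the way to its product bond order. On average the two forming and breaking bonds stand at 54% of their change in bond order, with a synchronicity of 0.89 at the transition state. Along the path the bonds change in one stage. On the position of the saddle point, the blind forecast that the transition state would be late does not hold: the saddle point is central.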